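`C[C@H:5]1[CH:7]=[C:9](C=O)[CH2:2][C:1]1=[O:4]>>C/[CH:5]=[CH:7]/[C:9](C=O)=[CH2:2].[C-:1]#[O+:4]`

`CC(C)[C:9]1=[CH:7][C@H:5](C)[C:1](=[O:4])[CH2:2]1>>CC(C)[C:9](/[CH:7]=[CH:5]/C)=[CH2:2].[C-:1]#[O+:4]`

The pair shown is made of two reactions of a single class: from left to right as drawn, a cheletropic loss of carbon monoxide from a cyclic ketone to a diene each time.

The formyl member carries a formyl group on C9, the isopropyl member an isopropyl group there, and that is the single change between the two structures. On the left of each reaction stands one molecule, a five-membered ring ketone with one double bond in the ring. On the right stand two molecules: an open-chain diene and carbon monoxide, made up of C1 and O4. In both members the bonds C5-C1 and C2-C1 are gone on the right-hand side. C5-C7 and C9-C2 are single bonds on the left and double bonds on the right, while the double bond C7-C9 drops to a single bond. C1-O4 is a double bond in the ketone and a triple bond in carbon monoxide. The changed group stands directly on C9 on both sides, on an atom whose own bonds change. On the left C9 is a ring carbon of the ring double bond; on the right it is an inner carbon of the diene, carrying the methylene end C2. C2, an end of the broken bond C2-C1, is bonded to C9; C5, an end of the broken bond C5-C1, lies two bonds from C9.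

Two reaction energies within 1.0 kcal/mol of each other are too close to call; otherwise the more negative one is named as the lower; one definition serves both members: right-hand side less left-hand side, taken between the separate, relaxed molecules of the two sides; structures are not part of the comparison: reactants and products are those optimised at B3LYP-D3(BJ)/def2-SVP for both levels; the reaction energies compared are electronic ones, for the gas phase.

Taken at B3LYP/def2-SVP, the reaction energy is 24.6 kcal/mol in the formyl member's case and 25.8 kcal/mol in the isopropyl member's; the two differ by 1.2 kcal/mol, with the formyl member the lower.

The formyl member has a reaction energy of 28.5 kcal/mol at B3LYP-D3(BJ)/def2-SVP, the isopropyl member one of 29.4 kcal/mol; the two differ by 0.9 kcal/mol: too close to call.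

The isopropyl member's reaction energy less the formyl member's equals the energy of an exchange on paper, in which the isopropyl member's reaction runs forwards and the formyl member's backwards.

As the level changes, the formyl member's reaction energy shifts by +3.9 kcal/mol, the isopropyl member's by +3.6 kcal/mol; the difference reads +1.2 kcal/mol at B3LYP/def2-SVP and +0.9 kcal/mol at B3LYP-D3(BJ)/def2-SVP and so changes by 0.3 kcal/mol.

In this class, where 320 pairs of 264 reactions are counted, a reaction energy shifts by 3.9 kcal/mol in the median, a difference by 0.2 kcal/mol (sizes only); eight in ten differences change by 0.4 kcal/mol at most; 192 pairs can be ranked at B3LYP/def2-SVP, and at B3LYP-D3(BJ)/def2-SVP the ranking is unchanged in 178, reversed in none and lost, as too close, in 14; this pair was itself counted.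

Looking ahead to the next pair of this class, take the difference at B3LYP-D3(BJ)/def2-SVP to be its value at B3LYP/def2-SVP: within 0.4 kcal/mol of that value eight times out of ten; of the 192 ranked pairs the ranking survives in 178; single reaction energies are shifted at least twice as much, 3.9 kcal/mol against 0.2 kcal/mol in the median; the accuracy of either level is not what these counts test.

Held against that rule, this pair's difference changes by 0.3 kcal/mol, within the rule's 0.4 kcal/mol; at B3LYP/def2-SVP the lower reaction energy belongs to the formyl member; at B3LYP-D3(BJ)/def2-SVP the call is too close.

How often such an estimate holds was counted on some computed cases of the class; for further cases it may hold less often.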